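Look at what you have on the board: `c1ccc([C:6]2=[CH:5][CH:2]=[CH:3]C2)cc1.FC(F)[CH:1]=[O:4]>>FC(F)[C@@H:1]1[C@@:6]2(c3ccccc3)C[C@H:3]([CH:2]=[CH:5]2)[O:4]1`. C6 of the five-membered ring carries the phenyl group, and C1, the aldehyde carbon, carries the difluoromethyl group. C6 and C5 share one ring double bond, C2 and C3 share the other, and O4 is doubly bonded to C1. What must happen? C6-C1 forms and C3-O4 forms. C1-O4 drops to a single bond, C6-C5 and C2-C3 drop to single bonds, and C5-C2 rises to a double bond. As drawn, from left to right, this step is a hetero-Diels-Alder reaction of a diene with a heterodienophile.

How hard should that be, judged from the structures alone? The forecaster reasoned that the difluoromethyl group would pull electron density away from C1 and lower the barrier. It thought the phenyl group on C6 would help the new bond to C1 along, which is probably mistaken, since a phenyl there tends to make the far end of the diene, C3, the more nucleophilic one. The forecaster argued that C6 would give up that group's conjugation with the diene on turning tetrahedral, and it judged that this would cancel part of the benefit. The barrier should then sit somewhat below that of a plain diene with an ordinary aldehyde. For the overall energy, the step should be downhill, with two pi bonds traded for two sigma bonds. The forecaster reasoned that sacrificing a strong carbon-oxygen double bond and the phenyl conjugation would make the step less exothermic than an all-carbon analogue.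

You need a convention before you can place a number: unless something else is named, an energy here is an electronic energy at ωB97M-V/def2-TZVP on geometries from B3LYP-D3(BJ)/def2-SVP in the gas phase and a barrier is counted from the separated molecules. So how high is the saddle point? The calculation arrives at a 14.2 kcal/mol barrier in electronic energy above the separated molecules at ωB97M-V/def2-TZVP//B3LYP-D3(BJ)/def2-SVP in the gas phase. On that height, the blind forecast of 17.0 kcal/mol for the barrier in electronic energy above the separated molecules at ωB97M-V/def2-TZVP//B3LYP-D3(BJ)/def2-SVP in the gas phase proved 2.8 kcal/mol too high.

But which energy do you mean when you say barrier? Bring in zero-point energy and you have a 16.3 kcal/mol barrier in electronic energy with zero-point energy above the separated molecules at ωB97M-V/def2-TZVP//B3LYP-D3(BJ)/def2-SVP in the gas phase. Enthalpy brings a 15.3 kcal/mol barrier in enthalpy above the separated molecules at ωB97M-V/def2-TZVP//B3LYP-D3(BJ)/def2-SVP in the gas phase. The free energy of activation is the difference in Gibbs energy between the transition state and the starting state, the quantity that enters a rate expression. For this step you read a 30.3 kcal/mol barrier in free energy (harmonic, 1 atm) above the separated molecules at ωB97M-V/def2-TZVP//B3LYP-D3(BJ)/def2-SVP in the gas phase. Treat the low modes after Grimme and you find a 30.7 kcal/mol barrier in free energy (low modes after Grimme, 1 atm) above the separated molecules at ωB97M-V/def2-TZVP//B3LYP-D3(BJ)/def2-SVP in the gas phase. What does the standard state do? The harmonic treatment then gives a 28.4 kcal/mol barrier in free energy (harmonic, 1 M) above the separated molecules at ωB97M-V/def2-TZVP//B3LYP-D3(BJ)/def2-SVP in the gas phase. With the Grimme treatment you arrive at a 28.8 kcal/mol barrier in free energy (low modes after Grimme, 1 M) above the separated molecules at ωB97M-V/def2-TZVP//B3LYP-D3(BJ)/def2-SVP in the gas phase.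

Where do you start counting? Move the start and the climb comes to a 20.6 kcal/mol barrier in electronic energy above the complex of the two partners at ωB97M-V/def2-TZVP//B3LYP-D3(BJ)/def2-SVP in the gas phase. Take the same start in free energy and you see a 24.7 kcal/mol barrier in free energy (harmonic, 1 atm) above the complex of the two partners at ωB97M-V/def2-TZVP//B3LYP-D3(BJ)/def2-SVP in the gas phase.

And where does the step lead? The step has a reaction energy that comes to -15.3 kcal/mol in electronic energy between the separate, relaxed molecules of the two sides at ωB97M-V/def2-TZVP//B3LYP-D3(BJ)/def2-SVP in the gas phase. The blind forecast of -13.0 kcal/mol for the reaction energy in electronic energy between the separate, relaxed molecules of the two sides at ωB97M-V/def2-TZVP//B3LYP-D3(BJ)/def2-SVP in the gas phase proved 2.3 kcal/mol too high. The path has a reaction energy that comes to -8.6 kcal/mol in electronic energy between the minima at the two ends of the path at ωB97M-V/def2-TZVP//B3LYP-D3(BJ)/def2-SVP in the gas phase. It also shows a reaction energy that comes to -2.7 kcal/mol in electronic energy between the minima at the two ends of the path at B3LYP-D3(BJ)/def2-SVP in the gas phase.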